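How high is the barrier when a benzene ring turns about its bond to a ring nitrogen? A neural network potential, OrbMol v2, supplied both geometries and energies. The drawing of the first case is `Cc1c(F)c[cH:2][c:3](-[n:5]2[c:6]3[cH:8]c(N4CCNCC4)c(F)cc3c(=O)c(C(=O)O)[cH:7]2)[c:1]1F`, compound P, in which a benzene ring carrying a methyl group and a pair of fluorines is attached through C3 to N5 of a six-membered ring, itself fused to a benzene ring. The drawing of the other case is `N#[C:17][c:15]1cc([N+](=O)[O-])c[cH:18][c:16]1-[n:9]1[cH:13]nc2c(N)nc[n:11][c:14]21`, compound Q, in which a benzene ring carrying cyano and nitro groups is attached through C16 to N9 of a five-membered ring, itself fused to a six-membered ring with an amino group. Each shows a biaryl-type turn through the plane. Both axes join a benzene carbon to a ring nitrogen, yet N5 lies in a six-membered ring and N9 in a five-membered ring. The molecules differ in more than the groups next to the axis. Away from the axis, the ring holding N5 carries a ketone and a carboxylic acid, and its fused benzene ring carries a fluorine and a piperazine ring, while the benzene ring of compound Q carries its nitro group.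

Compound P comes first. Of the four atoms beside the axis of compound P, C1 bears a fluorine, C2 bears a hydrogen, C6 belongs to a fused ring and C7 bears a hydrogen. In the flat form of compound P C6 lines up with C2, and C7 with C1. The angle between the two ring planes of compound P is about 90° in the form it leaves, 12° at the transition state and about 75° in the form it reaches. In the drawing, H2 sits on C2, and H8 sits on the ring carbon bonded to C6. At the transition state, where C6 of compound P meets C2, H8···H2 is down to 1.85 Å.

Compound Q follows, with another set of neighbours. Around N9-C16 of compound Q, C15 bears a cyano group, C18 bears a hydrogen, C14 belongs to a fused ring and C13 bears a hydrogen. At the transition state C14 of compound Q faces C18 and C13 faces C15. In the form it leaves the twist of one ring against the other of compound Q is about 40°, at the transition state 0°, in the form it reaches about 40°. At the transition state the torsion C14-N9-C16-C15 of compound Q comes to 180°. In the drawing, N11 is bonded to C14, H18 sits on C18, H13 sits on C13, and C17 is the cyano carbon on C15. Where C14 of compound Q passes C18, the nearest approach is N11···H18 at 2.08 Å. Where C13 of compound Q passes C15, the nearest approach is H13···C17 at 2.22 Å. At the transition state the angle N9-C16-C15 of compound Q comes to 124°; it is 121° in the form it leaves and 121° in the form it reaches. N9-C16 of compound Q stays at 1.41 Å throughout.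

Barriers are measured from the starting form and given as gas-phase electronic energy. The energy profiles give a climb of 19.3 kcal/mol to the saddle point for compound P and a barrier of 2.9 kcal/mol for compound Q. One starting conformer of each molecule was followed. End minus start of compound P comes to 0.2 kcal/mol, and the two count as level. In each molecule one way over the top was computed, and more may exist. End minus start of compound Q is 0.0 kcal/mol, too little to call one the lower. The potential learned to reproduce ωB97M-V/def2-TZVPD energies and forces. Set side by side, these figures answer the opening question for both molecules. Compound P has the higher barrier, 16.4 kcal/mol above that of compound Q.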